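`N[N:5](N[CH:6]=[O:2])[CH:1]=O`

A: The bonds to be dealt with are these. N5-C6 forms, C1-O2 forms, and N5-C1 breaks. The reactant is `N[N:5](N[CH:6]=[O:2])[CH:1]=O` and the product is `N[N:5]1N[CH:6]1[O:2][CH:1]=O`.

B: Let me read that off the drawing. N5 carries an amino group, the formyl carbon C1, and a nitrogen that is itself bonded to C6. C6 is the carbon of the other formyl group, and O2 is its oxygen.

A: Yes. N5 and C6 are both joined to that middle nitrogen, so the new bond N5-C6 closes a ring of three atoms in the product. The formyl group on C1 ends up on O2, as a formate ester on the ring carbon.

B: And C6-O2, drawn double in the reactant?

A: C6-O2 drops to a single bond. The reacting atoms N5, C6, O2 and C1 form a ring of four atoms at the transition state.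

B: Then my questions. Do the two new bonds change together or one after the other? Where on the path does the transition state lie? How high is the barrier?

A: Two conventions are needed for that. On the bonds, by bond order is meant the Wiberg bond order in the IAO basis, by charge the IAO charge. On the energies, energies are given in electronic energy at B3LYP-D3(BJ)/def2-SVP in the gas phase, unless something else is named, and a barrier is counted from the minimum at the reactant end of the path.

B: Start near the reactant end. What do the ring closure and the formyl group look like there?

A: In the calculation, at 24% of the stretch of the path in which the bonds change the electronic energy at B3LYP-D3(BJ)/def2-SVP in the gas phase is 62.3 kcal/mol above the minimum at the reactant end of the path, with N5-C6 at 1.66 Å (bond order 0.48), C1-O2 at 2.20 Å (0.11), N5-C1 at 1.52 Å (0.82).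

B: That leads to my question on the sequence of the two new bonds.

A: The computed path settles it: along the path C1-O2 lags behind N5-C6.

B: Where does each of them reach its midpoint?

A: For the ring bond, N5-C6 is half changed at 25% of the stretch of the path in which the bonds change. For the ester bond, C1-O2 is half changed at 46% of that stretch.

B: Now the top of the path. Where is it?

A: According to the calculation, the transition state comes at 42% of that stretch.

B: And its height?

A: The path has a 70.9 kcal/mol barrier in electronic energy above the minimum at the reactant end of the path at B3LYP-D3(BJ)/def2-SVP in the gas phase. On the same geometries, a second calculation yields a 65.4 kcal/mol barrier in electronic energy above the minimum at the reactant end of the path at ωB97M-V/def2-TZVP//B3LYP-D3(BJ)/def2-SVP in the gas phase.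

B: What remains is the product end. I want to see the three-membered ring, the ester link at O2, and the distance between the formyl carbon and the nitrogen that held it.

A: At the close of the stretch, at 99% of the stretch of the path in which the bonds change the electronic energy at B3LYP-D3(BJ)/def2-SVP in the gas phase is 45.3 kcal/mol above the minimum at the reactant end of the path, with N5-C6 at 1.41 Å (bond order 0.98), C1-O2 at 1.39 Å (0.95), N5-C1 at 2.56 Å (0.03).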